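I start with the bonds. In `C#C/[C:4](=[O+:1]/[CH2-:2])[NH:9][CH3:7]>>[H]/[N:9]=[C:4](/C#C)[O:1][CH2:2][CH3:7]`, C2-C7 forms and C7-N9 breaks. So C7, a methyl carbon, leaves N9 and ends up on C2.

I write down the left side atom by atom. C4 carries the ethynyl group, O1 and N9. O1 has the formal plus charge and is bound to C2. C2 is a methylene end with the formal minus charge. N9 carries one hydrogen and C7.

Now the right side. N9 keeps its hydrogen, and C4-N9 rises to a double bond, while C4-O1 drops to a single bond. O1 stands between C4 and C2. C2 and C7 make up an ethyl group on O1. Both formal charges are gone, so the right side is neutral. The ethynyl group on C4 is drawn the same on both sides. C7 has three hydrogens on both sides as well.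

I trace the chain. N9 is bound to C4, C4 to O1, and O1 to C2. So C7 has to cross from one end of that chain to the other. I keep my eyes on C7.

I settle the terms before any number. The bond orders are of Wiberg's kind, in the IAO basis. Unless something else is named, an energy here is an electronic energy at B3LYP-D3(BJ)/def2-SVP in the gas phase, and a barrier is counted from the minimum at the reactant end of the path.

The two bonds to read are C2-C7 and C7-N9. At 4% of the stretch of the path in which the bonds change the electronic energy at B3LYP-D3(BJ)/def2-SVP in the gas phase is 22.7 kcal/mol above the minimum at the reactant end of the path, with C2-C7 at 2.63 Å (bond order 0.07), C7-N9 at 1.66 Å (0.92).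

Next comes the cost of moving C7 across the chain. How high is the barrier for that crossing? The calculation gives a barrier in electronic energy above the minimum at the reactant end of the path at B3LYP-D3(BJ)/def2-SVP in the gas phase that comes to 43.0 kcal/mol. Right beside it stands a barrier in electronic energy above the minimum at the reactant end of the path at ωB97M-V/def2-TZVP//B3LYP-D3(BJ)/def2-SVP in the gas phase that comes to 39.6 kcal/mol.

Where does the transition state lie? The transition state lies at 38% of the stretch of the path in which the bonds change. What do C2-C7 and C7-N9 look like at that point? At 38% of the stretch of the path in which the bonds change the electronic energy at B3LYP-D3(BJ)/def2-SVP in the gas phase is 43.0 kcal/mol above the minimum at the reactant end of the path, with C2-C7 at 2.48 Å (bond order 0.43), C7-N9 at 2.04 Å (0.52). How far has the change in these two bonds gone there? The two forming and breaking bonds have made 44% of their change in bond order at the transition state, on average: by that measure (under 40% early, over 60% late) it is central; where it lies on the way, in per cent of the stretch, is another measure. The path has a single stage.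

I go on to C7 once more and look at its two partners, C2 and N9. At 96% of the stretch of the path in which the bonds change the electronic energy at B3LYP-D3(BJ)/def2-SVP in the gas phase is 7.3 kcal/mol below the minimum at the reactant end of the path, with C2-C7 at 1.96 Å (bond order 0.94), C7-N9 at 2.50 Å (0.03). The point at 96% of that stretch is not the path's end: its energy stands 45.8 kcal/mol above the minimum at the product end of the path. The step as a whole has a -53.1 kcal/mol reaction energy in electronic energy between the minima at the two ends of the path at B3LYP-D3(BJ)/def2-SVP in the gas phase. With the geometries unchanged, a better level, ωB97M-V/def2-TZVP, gives this step a reaction energy of -65.1 kcal/mol.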